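`C/[CH:2]=[S+:6]/[O-:1].CO[CH:3]=[CH2:7]`

How far along its path does the saddle point lie when a sulfine with a methyl group adds across the double bond of an alkene with a methoxy group, and where does that place this step among the steps of its class?

On the sulfine, C2 carries a methyl group and one hydrogen and is doubly bonded to S6, and S6 in turn carries O1. The formal positive charge stands on S6 and the formal negative charge on O1. On the alkene, C3 carries a methoxy group and one hydrogen, and the other end of the double bond, C7, is a methylene end with two hydrogens and no other group. Each partner thus bears a single carbon substituent or oxygen substituent at a single reacting carbon: the methyl group at C2, the methoxy group at C3. The sulfine offers the three-atom chain C2, S6, O1, and the alkene offers the two atoms C7 and C3. The reaction as drawn is `C/[CH:2]=[S+:6]/[O-:1].CO[CH:3]=[CH2:7]>>CO[C@@H:3]1[O:1][S:6][C@@H:2](C)[CH2:7]1`.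

The step drawn here, read from left to right, is a 1,3-dipolar cycloaddition of a sulfine (a thiocarbonyl oxide) to an alkene.

Two bonds form in this step. The new bond C2-C7 joins the methyl-bearing carbon of the sulfine to the methylene end of the alkene. The new bond O1-C3 joins the sulfine oxygen to the methoxy-bearing carbon. C2-S6 drops to a single bond, and C7-C3 drops to a single bond. The product is a ring that runs from C3 to O1, on to S6, on to C2, on to C7 and back to C3, and it carries no formal charge. In that ring C2 holds the methyl group and one hydrogen, and C3 holds the methoxy group and one hydrogen. C3 is therefore bonded to two oxygens, O1 and the methoxy oxygen, while C2 is bonded to S6. Both substituted carbons are bonded to C7, the methylene group of the ring, and both are stereocentres as drawn. The transition state is exo, and at it the reacting atoms form a ring of five atoms.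

A bond's progress is the share made of its change in Wiberg bond order from end to end of the path; the energies, electronic, in the gas phase, at B3LYP-D3(BJ)/def2-SVP, count from the complex of the two partners. This step's barrier is 12.3 kcal/mol and its reaction energy -41.3 kcal/mol. The saddle point has C2-C7 at 2.14 Å (bond order 0.41) and O1-C3 at 2.43 Å (bond order 0.20). There the two forming bonds have come 30% of their way on the mean; in its class, 299 steps computed alike, the median is 37% and eight of ten lie between 33% and 39%: this step lies under the lower end of that span. These steps split at their median reaction energy, -30.6 kcal/mol: the more downhill half has its saddle points at a median of 36%, the other half at 38%: in this class the bonds have come less far at the saddle points of the more downhill steps; this step is of the more downhill half. Three classes, computed alike and ordered by their median reaction energies, each with that median and, behind it, the median of how far the bonds have come at its saddle points: a 1,3-dipolar cycloaddition of a sulfine (a thiocarbonyl oxide) to an alkyne, 405 steps: -57.5 kcal/mol, 30%; this step's class, 299 steps: -30.6 kcal/mol, 37%; an electrocyclic ring opening of a cyclobutenone to a vinylketene, 632 steps: -1.5 kcal/mol, 59%. A next step of this step's class has 4 points to allow for around the class's median: eight of ten or more of its steps keep within that; less far the more downhill that next step is. Oxidised sulfur needs a larger basis than def2-SVP. With the geometries unchanged, a better level, ωB97M-V/def2-TZVP, gives this step a barrier of 19.2 kcal/mol and a reaction energy of -35.9 kcal/mol. At ωB97M-V/def2-TZVP the median reaction energy for this step's class would be about -27 kcal/mol in place of -30.6 kcal/mol. At ωB97M-V/def2-TZVP the median reaction energy for the 1,3-dipolar cycloaddition of a sulfine to an alkyne would be about -50 kcal/mol in place of -57.5 kcal/mol.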